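How high is the barrier when an alkene takes up a hydrogen from copper? The step in view is this one: `[CuH:1]<-1(<-[CH:4](Cc2[n+]([O-])c3c(cc(c(c3)C)C)[n+](c2C(=O)OC)[O-])=[CH2:5]1)(<-[P](C)(C)C)<-[P:3](C)(C)C>>[Cu:1](<-[P:3](C)(C)C)([C@@H:4](Cc1[n+](c2c(cc(C)c(c2)C)[n+]([O-])c1C(=O)OC)[O-])[CH3:5])<-[P](C)(C)C`. As drawn, the step is an insertion of an alkene into a copper-hydrogen bond that leaves copper on the inner carbon. At the start Cu1 holds two trimethylphosphine ligands. Cu1 also holds the hydrogen H1 and, side-on, the alkene C4-C5. C5 is the terminal methylene of that alkene, and C4 bears a methylene link to a fused aromatic ring system that carries a methyl ester, methyl groups and oxidised ring nitrogens. As drawn, C5-H1 forms while Cu1-H1 and Cu1-C5 break. In the end form C5 is a methyl group, C4 is a stereocentre attached to Cu1 through a single bond, and the phosphines remain on copper, with the ring system unchanged.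

Which carbon ends up with copper? The direction of addition was set by the drawing and not chosen by the calculation, and the direction that puts Cu1 on C5 is not covered here. Does the hydride go to the alkene first, or to another group of the molecule? Whether the hydride would take another group of the molecule first was not examined. Which spin state applies? All three points were computed as singlets. Structures and energies were produced by a neural network potential, OrbMol v2; OrbMol v2 approximates ωB97M-V/def2-TZVPD, and a small network taught at that level on similar steps corrected both geometries and energies.

What happens at the metal along the path? Cu1-H1 is 1.60 Å before the step and 1.59 Å at the saddle point, and Cu1-C5 is 2.19 Å before the step, 2.10 Å in the transition state and 2.88 Å after the step. How does the new carbon-hydrogen bond appear? C5-H1 goes from 1.71 Å in the transition state to 1.09 Å after the step. What becomes of the alkene itself? C4-C5 passes from 1.36 Å before the step to 1.42 Å in the transition structure and to 1.53 Å after the step. Which contact holds the alkyl group at the end? Cu1-C4 is 2.02 Å after the step. What happens at the phosphine that carries P3? At the saddle point Cu1-P3 is 2.25 Å, after the step 2.27 Å.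

How does the energy run along this path? Gas-phase electronic energy is meant, counted from the starting form. The path from the start to the end form passes through a saddle point 9.8 kcal/mol above the start. One initial conformer lies behind the barrier. The second minimum sits 16.0 kcal/mol below the first, and the end form faces a barrier that comes to 25.8 kcal/mol for the way back. The electronic energies include no zero-point energy, while a hydrogen moves in this step.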